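`O=[N+]([O-])c1cccc(-c2ccc[c:6]([N:5]=[N+:4]=[N-:8])[n:3]2)c1`

A: As drawn, the azide group sits on C6, right beside the ring nitrogen N3, and the carbon on the other side of N3 carries a phenyl ring with a nitro group meta to the link: `O=[N+]([O-])c1cccc(-c2ccc[c:6]([N:5]=[N+:4]=[N-:8])[n:3]2)c1>>O=[N+]([O-])c1cccc(-c2ccc[c:6]3[n:5][n:4][n:8][n:3]23)c1`.

B: Which atoms meet?

A: The azide chain runs N5, N4, N8, with N5 on C6. Its end atom N8 reaches N3, so the N3-N8 bond forms and a five-membered ring closes onto the six-membered one. As drawn, from left to right, this step is an azide-tetrazole ring closure.

B: What did the blind forecast make of these structures?

A: The forecaster pictured N3 attacking the azide end as the azide bends. It expected that bending to be the main cost of the saddle point. It reasoned that the nitro group would withdraw slightly from N3 through the biaryl bond and raise the barrier a little. It expected the aryl group beside N3 to add a further small penalty. It also assumed that the lowest azide minimum would point away from N3, and that a conformational cost would be folded into the barrier.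

B: And the balance of the step?

A: The forecaster reasoned that the new ring should make the closure downhill, while the electron-poor aryl group should tilt the balance back toward the azide.

B: Now the height of the climb.

A: The level is ωB97M-V/def2-TZVP//B3LYP-D3(BJ)/def2-SVP in the gas phase and the energies are given in electronic energy, unless something else is named; a barrier is counted from the reactant at its lowest located minimum. The calculation arrives at a barrier in electronic energy above the reactant at its lowest located minimum at ωB97M-V/def2-TZVP//B3LYP-D3(BJ)/def2-SVP in the gas phase that comes to 20.5 kcal/mol. On that height, the blind forecast of 25.0 kcal/mol for the barrier in electronic energy above the reactant at its lowest located minimum at ωB97M-V/def2-TZVP//B3LYP-D3(BJ)/def2-SVP in the gas phase came out 4.5 kcal/mol too high.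

B: Is there a second starting point?

A: The path has its own, with a barrier in electronic energy above the minimum at the reactant end of the path at ωB97M-V/def2-TZVP//B3LYP-D3(BJ)/def2-SVP in the gas phase that comes to 20.5 kcal/mol. That matches the barrier from the lowest located minimum, so the forecaster's guess of a conformational cost did not hold at this level.

B: What happens on the same structures with other methods?

A: Keeping the structures of the saddle point and of the minima on both sides as B3LYP-D3(BJ)/def2-SVP gave them, the barrier in electronic energy above the reactant at its lowest located minimum in the gas phase is 21.4 kcal/mol at B3LYP-D3(BJ)/def2-SVP, 20.7 kcal/mol at B3LYP-D3(BJ)/def2-TZVP, 20.3 kcal/mol at PBE0-D3(BJ)/def2-TZVP, 22.8 kcal/mol at ωB97X-D/def2-SVP and 20.5 kcal/mol at ωB97M-V/def2-TZVP.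

B: How does each compare with the level of the geometry?

A: In electronic energy in the gas phase, the change from B3LYP-D3(BJ)/def2-SVP to B3LYP-D3(BJ)/def2-TZVP//B3LYP-D3(BJ)/def2-SVP moves the barrier, counted from the reactant at its lowest located minimum, by 0.6 kcal/mol, which counts as about the same.

B: The next one?

A: In electronic energy in the gas phase, the change from B3LYP-D3(BJ)/def2-SVP to PBE0-D3(BJ)/def2-TZVP//B3LYP-D3(BJ)/def2-SVP lowers the barrier, counted from the reactant at its lowest located minimum, by 1.1 kcal/mol.

B: And the last?

A: In electronic energy in the gas phase, the change from B3LYP-D3(BJ)/def2-SVP to ωB97X-D/def2-SVP//B3LYP-D3(BJ)/def2-SVP raises the barrier, counted from the reactant at its lowest located minimum, by 1.5 kcal/mol.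

B: What does a surrounding medium do?

A: Going from the gas phase to a conductor-like polarizable continuum model of acetonitrile at B3LYP-D3(BJ)/def2-SVP, in electronic energy, lowers the barrier, counted from the reactant at its lowest located minimum, by 1.4 kcal/mol. Then, with the second model of that solvent, going from the gas phase to the SMD (solvation model based on density) continuum model of acetonitrile at B3LYP-D3(BJ)/def2-SVP, in electronic energy, lowers the barrier, counted from the reactant at its lowest located minimum, by 2.2 kcal/mol.

B: And the other solvent?

A: Going from the gas phase to a conductor-like polarizable continuum model of toluene at B3LYP-D3(BJ)/def2-SVP, in electronic energy, moves the barrier, counted from the reactant at its lowest located minimum, by 0.7 kcal/mol, which counts as about the same. Its second model completes the set: going from the gas phase to the SMD (solvation model based on density) continuum model of toluene at B3LYP-D3(BJ)/def2-SVP, in electronic energy, lowers the barrier, counted from the reactant at its lowest located minimum, by 1.3 kcal/mol.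

B: Where does the step lead?

A: The closure shows a reaction energy of -1.7 kcal/mol in electronic energy between the minima at the two ends of the path at ωB97M-V/def2-TZVP//B3LYP-D3(BJ)/def2-SVP in the gas phase. The two sides show a reaction energy of -1.7 kcal/mol in electronic energy between the separate, relaxed molecules of the two sides at ωB97M-V/def2-TZVP//B3LYP-D3(BJ)/def2-SVP in the gas phase. The geometry's level shows a reaction energy of 4.3 kcal/mol in electronic energy between the minima at the two ends of the path at B3LYP-D3(BJ)/def2-SVP in the gas phase. The blind forecast of -5.0 kcal/mol for the reaction energy in electronic energy between the separate, relaxed molecules of the two sides at ωB97M-V/def2-TZVP//B3LYP-D3(BJ)/def2-SVP in the gas phase came out 3.3 kcal/mol too low.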